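What changes, bond by bond, when this oxygen-bridged bicycle comes apart, and how high is the barrier?

Let us begin with the reaction as drawn, `COc1ccc([C:5]2=[C:2](C#N)[C@H:4]3O[C@@H:1]2[CH:6]=[CH:9]3)cc1>>COc1ccc([C:5]#[C:2]C#N)cc1.o1[cH:4][cH:9][cH:6][cH:1]1`, and with the groups on its reacting atoms. C5 carries a para-methoxyphenyl group, and C2, its partner across a double bond, carries a cyano group. The step drawn here, read from left to right, is a retro-Diels-Alder loss of an alkyne from a 7-oxanorbornadiene to a furan.

Now go round the reactant. C1 and C4 are the two bridgeheads: each bears one hydrogen, and each is bonded to the bridging oxygen. Two carbon bridges also join them. One runs through C5 and C2, the pair that holds the two groups; C1 is bonded to C5, and C4 is bonded to C2. The other runs through C6 and C9, which bear one hydrogen each and share the second double bond of the molecule; C1 is bonded to C6, and C4 is bonded to C9.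

Two bonds break: C4-C2 and C1-C5. These are the two single bonds that tie the substituted bridge to the bridgeheads. C5-C2 rises to a triple bond, and the para-methoxyphenyl group and the cyano group now stand at the two ends of an alkyne, `COc1ccc(C#CC#N)cc1`. In the other fragment, C4-C9 rises to a double bond, C6-C1 rises to a double bond, and C9-C6 drops to a single bond. The bridging oxygen keeps both of its bonds and now stands in a five-membered ring, the furan `c1ccoc1`, whose four carbons each bear one hydrogen.

Barriers from the reactant at its lowest located minimum, in electronic energy, in the gas phase, on geometries optimised at B3LYP-D3(BJ)/def2-SVP. From B3LYP/def2-SVP to B3LYP-D3(BJ)/def2-SVP this step's barrier goes from 32.9 kcal/mol to 33.5 kcal/mol: by +0.6 kcal/mol. Eight of ten of the 153 steps of its class computed alike show a move between -0.5 kcal/mol and +0.7 kcal/mol, with a median of -0.1 kcal/mol: this step lies inside that span. Between B3LYP/def2-SVP and B3LYP-D3(BJ)/def2-SVP the class's median move is small, -0.1 kcal/mol: on a next step of this class computed alike it is the allowance that counts: 0.8 kcal/mol around the barrier at B3LYP/def2-SVP with the median added, as in eight of ten or more of these steps. For this step too the sum came within the allowance: 32.8 kcal/mol, 0.7 kcal/mol from its barrier at B3LYP-D3(BJ)/def2-SVP.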